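Start with the drawing, `[CH2:1]=[O+:2][O-:3].C1CC1[CH:7]=[CH2:5]>>C1CC1[C@H:7]1[O:3][O:2][CH2:1][CH2:5]1`. On the left you have the dipole `[CH2:1]=[O+:2][O-:3]`, with C1 at its carbon end, O2 in the middle and O3 at its oxygen end. Its partner is the alkene `[CH2:5]=[CH:7]C1CC1`, where C5 is the bare methylene end and C7 carries the cyclopropyl group. What has to happen? C1-C5 forms and O3-C7 forms, and the product `C1C[C@@H](C2CC2)OO1` is a five-membered ring with two oxygens side by side.

What is changed in the second reaction? The group on C7: the alkene there is `[CH2:5]=[CH:7]c1ccccc1OC`, with a 2-methoxyphenyl group in place of the cyclopropyl group. The change sits directly on an atom that gains a bond, and C5 and the dipole stay as they were.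

What would you expect from these structures alone? The forecaster pictured partial radical and cationic character on C7 at the transition state. It reasoned that both groups would stabilize such a centre. It expected an aryl ring to do this better than a cyclopropyl ring. It thought the methoxy group would feed further electron density into the ring. The ortho methoxy group would also cost a little, and that cost should keep the gap from growing large. The forecaster concluded that the 2-methoxyphenyl member would have the lower barrier, and it guessed a definite size for the gap.

Energies are given in electronic energy at ωB97M-V/def2-TZVP//B3LYP-D3(BJ)/def2-SVP in the gas phase, unless something else is named, and a barrier is counted from the separated molecules. Each member's transition state is the endo one; the exo paths are not compared here. The blind forecast that the 2-methoxyphenyl member would have the lower barrier holds: the barrier in electronic energy above the separated molecules at ωB97M-V/def2-TZVP//B3LYP-D3(BJ)/def2-SVP in the gas phase for the 2-methoxyphenyl member, -4.4 kcal/mol, is lower than that for the cyclopropyl member, -2.8 kcal/mol. On the size of the gap, the blind forecast of 2.0 kcal/mol for the gap by which the 2-methoxyphenyl member would lie below the other, both barriers taken in electronic energy above the separated molecules at ωB97M-V/def2-TZVP//B3LYP-D3(BJ)/def2-SVP in the gas phase, came out 0.4 kcal/mol too large, which counts as a hit. Read from one member to the other, the barrier in electronic energy above the separated molecules at ωB97M-V/def2-TZVP//B3LYP-D3(BJ)/def2-SVP in the gas phase of the 2-methoxyphenyl member lies 1.6 kcal/mol below that of the cyclopropyl member.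

Now you look at each transition state. The group stands on C7. The bond to ask about next is O3-C7, and then C1-C5 at the other end of the dipole. For the bonds and atoms below, the bond orders are of Wiberg's kind, in the IAO basis and the charges are IAO charges, at B3LYP-D3(BJ)/def2-SVP. How far has each bond come, and what do C1, O3 and C5 carry? The two members are about the same in the share of its change in bond order that C1-C5 has made, the share of its change in bond order that O3-C7 has made, the charge on C1, the charge on O3 and the charge on C5, all at the transition state. Where on the path do they stand? The transition state is early in both members.

Then C7, the atom that bears the group: what does it carry? The charge on C7 at the transition state of the cyclopropyl member, -0.05 e, is more positive than that at the transition state of the 2-methoxyphenyl member, -0.08 e.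

Where does the step end? You reach the product ring in each member, and the reaction energy in electronic energy between the separate, relaxed molecules of the two sides at ωB97M-V/def2-TZVP//B3LYP-D3(BJ)/def2-SVP in the gas phase for the cyclopropyl member, -72.0 kcal/mol, and that for the 2-methoxyphenyl member, -72.2 kcal/mol, are about the same. Finally, note that the barrier in electronic energy above the separated molecules at B3LYP-D3(BJ)/def2-SVP in the gas phase for the cyclopropyl member, -6.7 kcal/mol, and that for the 2-methoxyphenyl member, -7.3 kcal/mol, are about the same.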